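Start with what is drawn. The reactant `c1n[cH:2][n:7][n:8]1[CH3:6]` is a five-membered ring holding three nitrogens, and N8 carries a methyl group, whose carbon is C6. Right next to N8 in the ring sits N7, a ring nitrogen with no hydrogen on it and with the ring carbon C2 as its other neighbour. In the product `c1n[cH:2][nH:7][n+:8]1[CH2-:6]` one methyl hydrogen, H6, has moved across: C6-H6 breaks and N7-H6 forms. What is left behind is a methylene carbon drawn with a negative charge, attached to N8, which is now drawn with a positive charge. The ring itself keeps all its atoms, and N7 now bears a hydrogen.

So the hydrogen travels from C6 to N7, two atoms that are both bonded to N8. For anyone reading such a result the practical questions are plain. How high is the barrier for this hydrogen shift? And how far does the answer depend on the level at which the energy is taken?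

The geometries of the saddle point and of the minima on both sides were optimised at B3LYP-D3(BJ)/def2-SVP, and each of the other levels is a single point on those structures. A word on conventions is needed here: unless something else is named, an energy here is an electronic energy at B3LYP-D3(BJ)/def2-SVP in the gas phase, and a barrier is counted from the minimum at the reactant end of the path.

The shifts come before the barriers themselves. Taking away the dispersion term is one change of level: in electronic energy in the gas phase, the change from B3LYP-D3(BJ)/def2-SVP to B3LYP/def2-SVP//B3LYP-D3(BJ)/def2-SVP moves the barrier, counted from the minimum at the reactant end of the path, by 0.3 kcal/mol, which counts as about the same. Next comes a different level with a different basis set: in electronic energy in the gas phase, the change from B3LYP-D3(BJ)/def2-SVP to M06-2X/def2-TZVP//B3LYP-D3(BJ)/def2-SVP raises the barrier, counted from the minimum at the reactant end of the path, by 1.8 kcal/mol. For the remaining level, in electronic energy in the gas phase, the change from B3LYP-D3(BJ)/def2-SVP to ωB97M-V/def2-TZVP//B3LYP-D3(BJ)/def2-SVP moves the barrier, counted from the minimum at the reactant end of the path, by 0.4 kcal/mol, which counts as about the same.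

Now the heights themselves, in the same order of levels: on the geometries optimised at B3LYP-D3(BJ)/def2-SVP, the saddle point's and those of the minima on both sides, the barrier in electronic energy above the minimum at the reactant end of the path in the gas phase comes to 74.1 kcal/mol at B3LYP-D3(BJ)/def2-SVP, 74.4 kcal/mol at B3LYP/def2-SVP, 75.8 kcal/mol at M06-2X/def2-TZVP and 74.5 kcal/mol at ωB97M-V/def2-TZVP.

The other end of the path is the charge-separated product, and the question there is what it costs relative to the reactant. At the geometry's own level the calculation finds a reaction energy of 55.7 kcal/mol in electronic energy between the minima at the two ends of the path at B3LYP-D3(BJ)/def2-SVP in the gas phase. Leaving out the dispersion term yields a reaction energy of 56.0 kcal/mol in electronic energy between the minima at the two ends of the path at B3LYP/def2-SVP//B3LYP-D3(BJ)/def2-SVP in the gas phase. The third level in the series returns a reaction energy of 60.8 kcal/mol in electronic energy between the minima at the two ends of the path at M06-2X/def2-TZVP//B3LYP-D3(BJ)/def2-SVP in the gas phase. The fourth level comes out with a reaction energy of 62.4 kcal/mol in electronic energy between the minima at the two ends of the path at ωB97M-V/def2-TZVP//B3LYP-D3(BJ)/def2-SVP in the gas phase.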